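What would somebody think on seeing `C[N:1]([C:9](=O)O)[C:7](O)=[CH2:5]` beside `C/[N:1]=[C:7](\O)[CH2:5][C:9](=O)O`, with nothing but the drawings to go on? The forecaster thought of an internal shift of the carboxyl carbon from nitrogen to the terminal carbon of the double bond. It reasoned that this terminal carbon should be the nucleophilic partner, and it reasoned that the carbonyl group should make the migrating carbon the electrophilic one.

What can be read from the drawings themselves? In the reactant C9 is bonded to N1, and C7 carries a hydroxyl group and a double bond to C5. In the product C9 is bonded to C5, which has become a methylene carbon. So C9-N1 breaks and C5-C9 forms. C5-C7 drops to a single bond, and C7-N1 rises to a double bond. The reacting atoms N1, C7, C5 and C9 form a ring of four atoms at the saddle point.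

How high would the barrier be? The forecaster reasoned that a ring of four atoms would be poorly suited to such a shift. It thought the carbonyl group, the hydroxyl group and the nitrogen lone pair would help, but it expected the loss of an amide-like bond to nitrogen to keep the cost up.

How long would the two bonds be? The forecaster expected the new bond to be still long at the saddle point. It reasoned that the breaking bond should be stretched to a like length, since both bonds would have to be partly present in the small ring.

Where would the saddle point lie? The forecaster judged that the product would be the somewhat more stable side. It concluded that the transition state would be central, and it expected breaking and forming to go in step.

Now the geometry has to be known. The calculation gives 1.52 Å for C9-N1 and 1.99 Å for C5-C9 at the transition state. Lengths alone do not say how much of a bond is there, and for that a definition is needed: by bond order is meant the Wiberg bond order in the IAO basis, by charge the IAO charge, at B3LYP-D3(BJ)/def2-SVP on the data set's geometries. For the two bonds that are exchanged the calculation gives a bond order of 0.79 for C9-N1 at the transition state and a bond order of 0.47 for C5-C9. For the two bonds of the backbone it gives a bond order of 1.16 for C5-C7 and a bond order of 1.48 for C7-N1. What share of its change has each made? For the breaking bond, C9-N1 has made 31% of its change in bond order; for the forming bond, C5-C9 has made 48% of its change in bond order. On the comparison of the two: at the transition state, C5-C9 is further along than C9-N1. On both at once: the two forming and breaking bonds have made 39% of their change in bond order on average at the transition state. Where does the charge sit? The calculation finds C9 with a charge of 0.55 e, C5 with a charge of -0.51 e and N1 with a charge of -0.12 e.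

Before any energy, the convention has to be fixed: energies are given in electronic energy at B3LYP-D3/TZVP in the gas phase, unless something else is named, and a barrier is counted from the reactant as the data set optimised it on its own. The energies are the RGD1 data set's own, at B3LYP-D3/TZVP; the set assigned the saddle point to this reaction with a trained classifier and reports no path followed from it at a DFT level; bond orders and charges are ours, at B3LYP-D3(BJ)/def2-SVP on the data set's geometries. The data set lists this step in the opposite direction: the side told here as the reactant is the one that it lists as the product, and the barrier told here is counted from the data set's own energies of the saddle point and of that side.

How high is the climb? The calculation gives a barrier of 43.8 kcal/mol in electronic energy at B3LYP-D3/TZVP in the gas phase (above the reactant as the data set optimised it on its own). Which side is the more stable one? The calculation gives a reaction energy in electronic energy at B3LYP-D3/TZVP in the gas phase (between the molecules of the two sides, each as the data set optimised it on its own) that comes to -8.4 kcal/mol. And the way back? There the calculation gives a reverse barrier in electronic energy at B3LYP-D3/TZVP in the gas phase (above the product as the data set optimised it on its own) that comes to 52.2 kcal/mol.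

What became of each item? On the barrier: the blind forecast of 35.0 kcal/mol for the barrier in electronic energy at B3LYP-D3/TZVP in the gas phase (above the reactant as the data set optimised it on its own) was 8.8 kcal/mol too low. On the forming bond: the blind forecast of 2.05 Å for C5-C9 at the transition state was 0.06 Å too long, which counts as a hit. On the breaking bond: the forecast of 1.95 Å for C9-N1 was 0.43 Å too long. On the place of the saddle point: the blind forecast that the transition state would be central does not hold: the transition state is early.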